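`C[C@@H:2]1[C:7](=O)[O:8][CH2:5][CH:6]=[C:4]1C(F)(F)F`

We begin at the board with the bonds in play. C2-C7 and C5-O8 have to break. C2-C4 and C6-C5 each rise to a double bond, C4-C6 drops to a single bond, and O8-C7 rises to a double bond in the carbon dioxide that leaves. For the trifluoromethyl member we draw `C[C@@H:2]1[C:7](=O)[O:8][CH2:5][CH:6]=[C:4]1C(F)(F)F>>C/[CH:2]=[C:4](/C(F)(F)F)[CH:6]=[CH2:5].O=[C:7]=[O:8]`. The starting molecule `C[C@@H]1C(=O)OCC=C1C(F)(F)F` is a six-membered ring, and what remains beside carbon dioxide is the diene `C=C/C(=C\C)C(F)(F)F`. Its partner in this comparison is `C[C@H]1C(=O)OCC=C1F`, drawn the same way.

The one thing we change sits on C4: a trifluoromethyl group in one member, a fluoro group in the other. C4 stands on neither breaking bond. It is bonded to C2, the atom that loses C2-C7, and C6 stands between C4 and C5, the atom that loses C5-O8. We have a few questions to put to these two molecules. How high is the barrier with each group on C4? Of the two breaking bonds, which has come further in each member? How evenly do they change, and what charge sits on C2, right beside the group?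

Our energies follow one convention: barriers are counted from the reactant at its lowest located minimum; unless something else is named they are given in electronic energy, in the gas phase, at ωB97M-V/def2-TZVP//B3LYP-D3(BJ)/def2-SVP. In the calculation, going from the fluoro member to the trifluoromethyl member raises the barrier in electronic energy above the reactant at its lowest located minimum at ωB97M-V/def2-TZVP//B3LYP-D3(BJ)/def2-SVP in the gas phase by 7.1 kcal/mol, from 47.0 kcal/mol to 54.1 kcal/mol.

Now we turn to each transition state, and by bond order is meant the Wiberg bond order in the IAO basis, by charge the IAO charge, at B3LYP-D3(BJ)/def2-SVP. C2-C7 is the breaking bond next to the group, and we set it beside C5-O8. C5-O8 is further along than C2-C7 at the transition state of the trifluoromethyl member, and at the transition state of the fluoro member, C2-C7 is less advanced than C5-O8. Along the path, the transition state is central in both members. Setting the members side by side, the two members are about the same in the mean share of their change in bond order that the two breaking bonds have made, the charge on C5 and the charge on C7, all at the transition state.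

How evenly do the two bonds change? The synchronicity at the transition state of the trifluoromethyl member, 0.74, is larger than that at the transition state of the fluoro member, 0.65. And O8, the atom that goes off with C7? The charge on O8 at the transition state of the trifluoromethyl member, -0.41 e, is more positive than that at the transition state of the fluoro member, -0.44 e.

Where does the step end? The reaction energy in electronic energy between the separate, relaxed molecules of the two sides at ωB97M-V/def2-TZVP//B3LYP-D3(BJ)/def2-SVP in the gas phase for the fluoro member, 0.2 kcal/mol, and that for the trifluoromethyl member, 1.2 kcal/mol, are about the same. Looking once more at the barriers, the barrier in electronic energy above the reactant at its lowest located minimum at B3LYP-D3(BJ)/def2-SVP in the gas phase for the trifluoromethyl member, 47.8 kcal/mol, is higher than that for the fluoro member, 41.7 kcal/mol.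

That leaves C2, the atom beside the group on C4. The charge on C2 at the transition state of the fluoro member, -0.20 e, is more negative than that at the transition state of the trifluoromethyl member, -0.16 e. Does the charge on C2 go along with the barrier in this pair?

In this pair the lower barrier in electronic energy above the reactant at its lowest located minimum at ωB97M-V/def2-TZVP//B3LYP-D3(BJ)/def2-SVP in the gas phase goes with the more negative charge on C2 at the transition state.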